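Start with the drawing: `c1c(CNC(=O)c2ccc(N(C[C:3]#[CH:7])Cc3cc4c(nc(nc4cc3)C)O)cc2)cco1.[N:9](=[N+:4]=[N-:1])c1ccc(cc1)OC>>n1c2ccc(CN(C[c:3]3[n:1][n:4][n:9]([cH:7]3)-c3ccc(cc3)OC)c3ccc(cc3)C(=O)NCc3ccoc3)cc2c(nc1C)O`. On the left, the substrate ends in a terminal alkyne. C7 carries the hydrogen, and C3 carries a methylene group on a tertiary amine nitrogen. That nitrogen also holds a second methylene group and an aryl ring with an amide on it. In the anisyl azide, N9 sits on the aryl ring, N4 in the middle and N1 at the terminus, with the methoxy group para to the azide. On the right, C7-N9 and C3-N1 are new bonds, and C3, C7, N9, N4 and N1 make up the triazole ring, with the hydrogen on C7 kept.

The reaction is a cycloaddition of an azide to a terminal alkyne that gives the 1,4-triazole.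

The forecaster had the structures, the changing bonds, the method and what was asked, and no number. The forecaster reasoned that the alkyne gets no activation from conjugation. It judged the amine nitrogen to be a weak inductive withdrawer. It thought the methoxy group would hardly change the barrier. It expected the main cost to be bending the azide and the alkyne out of their linear shapes. It also assumed that the aromatic rings of the substrate would gain some contact with the anisyl ring at the saddle point. That contact should lower the barrier a little compared with small model systems. The forecaster concluded with one figure for the barrier.

For the transition state, the forecaster reasoned that a strongly exothermic step would give long forming bonds. It reasoned that the terminal carbon C7 could approach closely, and, mistakenly, that N9 would carry the large lobe of the azide acceptor orbital, a lobe that in fact lies on the terminal nitrogen N1. The propargylic substituent on C3 should hinder the approach of N1. It expected C7-N9 to be the shorter forming bond and C3-N1 the longer one.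

The geometries and energies are those of OrbMol v2 (a neural network potential). The potential aims to copy ωB97M-V with def2-TZVPD. A small network trained on like steps at the potential's target DFT level corrected both geometries and energies. Gas-phase electronic energy is meant, measured from the separate molecules. The height of the step comes out as a barrier of 16.0 kcal/mol. The blind forecast of 19.0 kcal/mol for the barrier was 3.0 kcal/mol too high. The whole step carries a reaction energy that comes to -71.5 kcal/mol between the isolated, relaxed molecules of both sides. The path was followed from one initial conformer.

The charges and the Wiberg bond orders are from GFN2-xTB. The forming bonds appear as C7-N9 with a bond order of 0.27 at the saddle and C3-N1 with a bond order of 0.28. The alkyne and azide bonds in the same structure show C7-C3 with a bond order of 2.56, N9-N4 with a bond order of 1.41 and N4-N1 with a bond order of 2.10.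

For scale, the new ring has a C7-N9 length of 1.35 Å at the path's product end and a C3-N1 distance of 1.36 Å at the product end. Turning to the forming bonds themselves, the optimised structure has C7-N9 measuring 2.10 Å in the transition state. The forecast of 2.10 Å for C7-N9 was right to the printed digit. The other forming bond shows C3-N1 of length 2.15 Å at the transition state. The forecast of 2.22 Å for C3-N1 proved 0.07 Å too long. A hydrogen bond that is not drawn joins a hydrogen on nitrogen of the substrate to a bridging oxygen of the anisyl azide at the start.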